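`C[c:8]1[n:4][n:7](-c2cccc([N+](=O)[O-])c2)[c:6](=O)[o:1]1`

A methyl group sits on C8, and N7 carries a phenyl ring with a nitro group in the meta position. The reaction runs `C[c:8]1[n:4][n:7](-c2cccc([N+](=O)[O-])c2)[c:6](=O)[o:1]1>>C[C:8]#[N+:4][N-:7]c1cccc([N+](=O)[O-])c1.O=[C:6]=[O:1]`. The starting material is a neutral five-membered ring of two carbons, two nitrogens and one oxygen, with one further oxygen outside the ring as a carbonyl group. Going round the ring, C8 is joined to N4, N4 to N7, N7 to C6, C6 to O1, and O1 back to C8. C6 is the carbonyl carbon, with N7 on one side and O1 on the other. N4 carries no substituent, and neither do O1 and C6 beyond the carbonyl oxygen. The methyl group and the aryl ring are the two groups on this ring, one on each side of the N4-N7 link. In this step, C8-O1 breaks and N7-C6 breaks, which opens the ring and sends C6 away with its two oxygens as carbon dioxide. The other product is an open chain with two formal charges. In that chain, C8-N4 rises to a triple bond, N4 bears a positive charge, and N7 bears a negative charge. In the carbon dioxide, C6-O1 rises to a double bond, and C6 now has two double bonds to oxygen.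

For this reaction's class there is a card (the numbers of one class's reactions, counted together), made from 47 reactions that we computed ourselves; as drawn, each is a loss of carbon dioxide from a 1,3,4-oxadiazol-2(3H)-one to a nitrile imine; all of them start from a 3-methyl-1,3,4-oxadiazol-2-one with an aryl or hetaryl group at position 5, a 3-ethyl-1,3,4-oxadiazol-2-one with an aryl or hetaryl group at position 5, or a 5-methyl-1,3,4-oxadiazol-2-one with an aryl or hetaryl group on nitrogen 3. Electronic energies throughout, at ωB97M-V/def2-TZVP//B3LYP-D3(BJ)/def2-SVP in the gas phase; barriers are measured from the minimum at the reactant end of the path. The barriers on the card centre on a median of 60.2 kcal/mol and, for eight of ten, stay between 58.5 kcal/mol and 62.3 kcal/mol. Tried on its own members, each left out in turn, the median of the others misses the calculated barrier by 1.3 kcal/mol on the mean; 79% of these estimates lie within two kcal/mol. The other members' median gives this reaction 60.2 kcal/mol. Computed for this reaction itself, the barrier is 58.5 kcal/mol. Among the card's barriers this one lies at the lower edge of the span that holds eight of ten, within 0.1 kcal/mol of that end. The estimate stands 1.7 kcal/mol too high, which is larger than the 1.3 kcal/mol that the card errs by on the mean. At the saddle point, C8-O1 spans 2.28 Å to 2.48 Å over the card's middle eight tenths, is estimated at 2.46 Å and calculated at 2.28 Å; N7-C6 spans 1.66 Å to 1.77 Å over the card's middle eight tenths, is estimated at 1.68 Å and calculated at 1.77 Å.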